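Notes to self on the shift in `C=[C:8](N)[N+:6]([O-:5])=[C:9](C)C>>C=[C:8](N)[C:9](C)(C)[N:6]=[O:5]`. What the forecaster could see: the two drawn structures, the list of bonds that change, the method and the medium. What it could not see: any energy, any distance, any bond order from the calculation.

Start with the structures. In `C=[C:8](N)[N+:6]([O-:5])=[C:9](C)C` the nitrogen N6 carries a formal positive charge and the oxygen O5 a formal negative one. N6 is joined to three atoms: O5, the alkenyl carbon C8 and the carbon C9, which bears two methyl groups. C8 also carries an amino group and a terminal methylene end. In `C=[C:8](N)[C:9](C)(C)[N:6]=[O:5]` the same C8 sits on C9, and the formal charges are gone. So C9-C8 forms and C8-N6 breaks. C9-N6 drops to a single bond, and N6-O5 rises to a double bond. C8, N6 and C9 make up a three-membered ring at the saddle point, with O5 outside it.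

Now the forecast, kept short. The forecaster pictured C8 bridging N6 and C9 while it slides across. The forecaster reasoned that such a shift should be costly because the migrating carbon would have to pivot through the bridge while the nitrogen-oxygen bond reorganizes. It reasoned that the loss of the charge on oxygen would push the step forward, and it thought that the loss of nitrone conjugation would work against this. The forecaster concluded that the two sides should lie close in energy, so the transition state was expected to be central. For the geometry it expected a roughly symmetric bridge, with the bond to nitrogen stretched and the new carbon-carbon contact still long.

On to the calculation, geometry before energy. The path runs in one stage, and the saddle point has a single imaginary frequency of 553i cm-1. The new bond is the place to begin: the optimised structure shows a C9-C8 distance of 2.01 Å at the transition state, to be set beside a C9-C8 distance of 1.53 Å at the product end of the path. The blind forecast of 2.05 Å for C9-C8 at the transition state was 0.04 Å too long, which counts as a hit. The bond that C8 gives up starts from a C8-N6 distance of 1.46 Å at the reactant end of the path, and the saddle point has a C8-N6 distance of 1.74 Å at the transition state. For this second distance, the forecast of 1.95 Å for C8-N6 was 0.21 Å too long. Worth noting for the motion itself: C8-N6 makes up 63% of the stretching of the two forming and breaking bonds in the imaginary mode.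

How high is the saddle point? The convention, once: barriers are counted from the minimum at the reactant end of the path; unless something else is named they are given in electronic energy, in the gas phase, at M06-2X/def2-TZVP//B3LYP-D3(BJ)/def2-SVP. Getting C8 across costs a barrier of 50.4 kcal/mol in electronic energy above the minimum at the reactant end of the path at M06-2X/def2-TZVP//B3LYP-D3(BJ)/def2-SVP in the gas phase. On the height, the blind forecast of 34.0 kcal/mol for the barrier in electronic energy above the minimum at the reactant end of the path at M06-2X/def2-TZVP//B3LYP-D3(BJ)/def2-SVP in the gas phase was 16.4 kcal/mol too low. The two ends of the path are linked by a reaction energy in electronic energy between the minima at the two ends of the path at M06-2X/def2-TZVP//B3LYP-D3(BJ)/def2-SVP in the gas phase that comes to 6.0 kcal/mol. At this level the step is more uphill than the forecaster expected when it put the two sides close in energy.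

Next question: how far along is the bonding at that point? A word on definitions: charges are IAO charges and bond orders are Wiberg bond orders in the IAO basis, at B3LYP-D3(BJ)/def2-SVP. The bridge holds a bond order of 0.36 for C9-C8 at the transition state and a bond order of 0.55 for C8-N6. The two bonds that only change order show a bond order of 1.37 for N6-O5 and a bond order of 1.21 for C9-N6. Expressed as progress, C9-C8 has covered 38% of the way to its product bond order, and C8-N6 has covered 42% of the way to its product bond order. As for which of the two is further, C8-N6 and C9-C8 are about equally far along at the transition state, and the computed bond orders give a synchronicity of 0.94 at the transition state.

The charges on the ring atoms are worth keeping as pairs. Nitrogen goes from N6 with a charge of 0.24 e at the reactant end of the path to N6 with a charge of 0.07 e at the transition state. The receiving carbon goes from C9 with a charge of 0.09 e at the reactant end of the path to C9 with a charge of 0.20 e at the transition state. The migrating carbon goes from C8 with a charge of 0.21 e at the reactant end of the path to C8 with a charge of 0.19 e at the transition state.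

Last item, the place of the saddle point on the path. Averaging over the bridge, the two forming and breaking bonds have made 40% of their change in bond order on average. Regarding position, the blind forecast that the transition state would be central does not hold: the transition state is early.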